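Which groups sit on the reacting atoms? In `CC[CH:7]=[C:4]=O.CC(C)C=[C:9]=[O:2]>>CC[C@@H:7]1[C:4](=O)[O:2]/[C:9]1=C/C(C)C`, C7 carries an ethyl group and is double-bonded to C4, the central carbon of its ketene. C9 is double-bonded to O2 and to a carbon that bears an isopropyl group. Across the arrow, C7-C9 forms and C4-O2 forms, while C7-C4 drops to a single bond and C9-O2 drops to a single bond. The product holds a four-membered ring.

As drawn, from left to right, this step is a [2+2] cycloaddition of two ketenes to a 4-alkylidene beta-lactone (the diketene type).

What barrier might one expect from these structures? The forecaster pictured C7 attacking C9, with O2 then closing onto C4. It reasoned that attack in the plane of the second ketene would avoid the geometry of an ordinary thermal four-center addition. The ethyl group on C7 was thought to raise the electron density at the attacking carbon. The same group was thought to leave C4 less electrophilic. The branched group beside C9 was expected to stand in the way of the forming C7-C9 bond. The forecaster judged that the barrier would lie a bit above that of the unsubstituted ketene pair.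

What energy should the step release? The forecaster reasoned that trading two cumulated double bonds for a new carbon-carbon and a new carbon-oxygen sigma bond would release energy. It expected the four-membered ring to limit that release.

How high is the saddle point? To begin with the convention, energies are given in electronic energy at ωB97M-V/def2-TZVP//B3LYP-D3(BJ)/def2-SVP in the gas phase, unless something else is named, and a barrier is counted from the separated molecules. The calculation finds a barrier in electronic energy above the separated molecules at ωB97M-V/def2-TZVP//B3LYP-D3(BJ)/def2-SVP in the gas phase that comes to 21.0 kcal/mol. The blind forecast of 27.0 kcal/mol for the barrier in electronic energy above the separated molecules at ωB97M-V/def2-TZVP//B3LYP-D3(BJ)/def2-SVP in the gas phase was 6.0 kcal/mol too high.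

How far does the whole step run? Across it stands a reaction energy of -32.4 kcal/mol in electronic energy between the separate, relaxed molecules of the two sides at ωB97M-V/def2-TZVP//B3LYP-D3(BJ)/def2-SVP in the gas phase. For this end of the step, the blind forecast of -20.0 kcal/mol for the reaction energy in electronic energy between the separate, relaxed molecules of the two sides at ωB97M-V/def2-TZVP//B3LYP-D3(BJ)/def2-SVP in the gas phase was 12.4 kcal/mol too high.

Which figure is the barrier? The same saddle point carries a different figure in each kind of energy. Zero-point energy comes first, with a barrier in electronic energy with zero-point energy above the separated molecules at ωB97M-V/def2-TZVP//B3LYP-D3(BJ)/def2-SVP in the gas phase that comes to 22.4 kcal/mol. Enthalpy is next, with a barrier in enthalpy above the separated molecules at ωB97M-V/def2-TZVP//B3LYP-D3(BJ)/def2-SVP in the gas phase that comes to 21.7 kcal/mol.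

The free energy of activation is the difference in Gibbs free energy between the saddle point and the separated molecules, the quantity that fixes the rate constant in transition-state theory. Going from electronic energy to free energy (harmonic, 1 atm) at B3LYP-D3(BJ)/def2-SVP in the gas phase raises the barrier, counted from the separated molecules, by 14.4 kcal/mol. At the higher level, the climb stands as a barrier in free energy (harmonic, 1 atm) above the separated molecules at ωB97M-V/def2-TZVP//B3LYP-D3(BJ)/def2-SVP in the gas phase that comes to 35.4 kcal/mol. For the low modes, the calculation has a barrier in free energy (low modes after Grimme, 1 atm) above the separated molecules at ωB97M-V/def2-TZVP//B3LYP-D3(BJ)/def2-SVP in the gas phase that comes to 35.9 kcal/mol.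

The standard state is the last choice to settle. With harmonic modes, it leads to a barrier in free energy (harmonic, 1 M) above the separated molecules at ωB97M-V/def2-TZVP//B3LYP-D3(BJ)/def2-SVP in the gas phase that comes to 33.5 kcal/mol. With the low modes treated as well, the saddle point stands at a barrier in free energy (low modes after Grimme, 1 M) above the separated molecules at ωB97M-V/def2-TZVP//B3LYP-D3(BJ)/def2-SVP in the gas phase that comes to 34.0 kcal/mol.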